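In the nitrone `[CH2:5]=[N+:6]([O-:2])C(C)(C)C` the nitrogen N6 carries a tert-butyl group, a formally negative oxygen O2 and a methylene carbon C5 that bears only hydrogens. In the alkene `[CH2:1]=[C:3](C#N)C#N` both cyano groups sit on C3, and C1 is a plain methylene end. The drawn product `CC(C)(C)[N:6]1[CH2:5][C:3](C#N)(C#N)[CH2:1][O:2]1` is a saturated ring of five atoms. C5-C3 forms and O2-C1 forms in the same step. C5-N6 drops to a single bond, and C3-C1 drops to a single bond. At the saddle point the reacting atoms form a ring of five atoms.

The forecaster reasoned that the two cyano groups would push the empty orbital of the alkene down in energy. It reasoned that the filled orbital of the nitrone would then interact strongly with it. The drawn orientation was expected to be the electronically suited one, with the oxygen going to the unsubstituted carbon. On such grounds the climb from the free partners should be positive but short for a cycloaddition. For the energy of reaction the forecaster argued that two pi bonds would be traded for two sigma bonds in a saturated ring, so that the step should release a good deal of energy.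

A convention is needed before any value: the level is ωB97M-V/def2-TZVP//B3LYP-D3(BJ)/def2-SVP in the gas phase and the energies are given in electronic energy, unless something else is named; a barrier is counted from the separated molecules. Under it the saddle point has a barrier in electronic energy above the separated molecules at ωB97M-V/def2-TZVP//B3LYP-D3(BJ)/def2-SVP in the gas phase that comes to -2.7 kcal/mol. On the height of the climb, the blind forecast of 6.0 kcal/mol for the barrier in electronic energy above the separated molecules at ωB97M-V/def2-TZVP//B3LYP-D3(BJ)/def2-SVP in the gas phase came out 8.7 kcal/mol too high. The ring closure comes with a -31.4 kcal/mol reaction energy in electronic energy between the separate, relaxed molecules of the two sides at ωB97M-V/def2-TZVP//B3LYP-D3(BJ)/def2-SVP in the gas phase. The blind forecast of -33.0 kcal/mol for the reaction energy in electronic energy between the separate, relaxed molecules of the two sides at ωB97M-V/def2-TZVP//B3LYP-D3(BJ)/def2-SVP in the gas phase came out 1.6 kcal/mol too low, which counts as a hit.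

The same saddle point can be quoted in other kinds of energy. With vibrations at their zero-point level the calculation finds a barrier in electronic energy with zero-point energy above the separated molecules at ωB97M-V/def2-TZVP//B3LYP-D3(BJ)/def2-SVP in the gas phase that comes to -0.5 kcal/mol. Thermal terms lead to a barrier in enthalpy above the separated molecules at ωB97M-V/def2-TZVP//B3LYP-D3(BJ)/def2-SVP in the gas phase that comes to -1.2 kcal/mol. The free energy of activation is the difference in free energy between the transition state and the chosen starting point, and it is the quantity that enters a rate expression. In its harmonic form the result is a barrier in free energy (harmonic, 1 atm) above the separated molecules at ωB97M-V/def2-TZVP//B3LYP-D3(BJ)/def2-SVP in the gas phase that comes to 12.4 kcal/mol. Treating the low modes separately yields a barrier in free energy (low modes after Grimme, 1 atm) above the separated molecules at ωB97M-V/def2-TZVP//B3LYP-D3(BJ)/def2-SVP in the gas phase that comes to 12.9 kcal/mol. A change of standard state leaves a barrier in free energy (low modes after Grimme, 1 M) above the separated molecules at ωB97M-V/def2-TZVP//B3LYP-D3(BJ)/def2-SVP in the gas phase that comes to 11.0 kcal/mol.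

The remaining question is where the count begins. With the second starting point the computed profile has a barrier in electronic energy above the complex of the two partners at ωB97M-V/def2-TZVP//B3LYP-D3(BJ)/def2-SVP in the gas phase that comes to 7.8 kcal/mol. In free energy the same starting point gives a barrier in free energy (low modes after Grimme, 1 atm) above the complex of the two partners at ωB97M-V/def2-TZVP//B3LYP-D3(BJ)/def2-SVP in the gas phase that comes to 9.6 kcal/mol.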